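`CC(C)([C:1](O)=[O:9])[CH:8]([NH2:3])[CH2:6]C`

Six atoms make up the ring in which the bonds change at the saddle point: C1, O9, H3, N3, C8 and C6. The reactant is `CC(C)([C:1](O)=[O:9])[CH:8]([NH2:3])[CH2:6]C`, an amino acid in which C8 carries the amino group and the ethyl group that starts at C6, while the acid carbon C1 is held two bonds away through the quaternary carbon.

What has to happen on the way to `[H]/[N:3]=[CH:8]/C(C)(C)[C:1](O)([OH:9])[CH2:6]C`? C8-C6 breaks and C6-C1 forms, so the ethyl group is handed from C8 to the acid carbon. N3-H3 breaks and O9-H3 forms, so the hydrogen goes from nitrogen to the carbonyl oxygen. C8-N3 rises to a double bond and C1-O9 drops to a single bond. The product has an imine at one end and a carbon with two hydroxyl groups at the other.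

At which level were the saddle point and the two minima located? All three were optimised at B3LYP-D3(BJ)/def2-SVP in the gas phase, and every other level is a single point on those structures.

How high is the barrier for moving a carbon group and a hydrogen in the same step, and what does each level make of it? As a convention for what comes next, energies are given in electronic energy at B3LYP-D3(BJ)/def2-SVP in the gas phase, unless something else is named, and a barrier is counted from the minimum at the reactant end of the path. For this step, with the saddle point and the minima on both sides kept as optimised at B3LYP-D3(BJ)/def2-SVP, the barrier in electronic energy above the minimum at the reactant end of the path in the gas phase comes to 71.4 kcal/mol at B3LYP-D3(BJ)/def2-SVP, 72.0 kcal/mol at B3LYP/def2-SVP and 76.6 kcal/mol at ωB97M-V/def2-TZVP.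

What is the energy of the product end relative to the reactant end? The geometry's own level yields an 18.2 kcal/mol reaction energy in electronic energy between the minima at the two ends of the path at B3LYP-D3(BJ)/def2-SVP in the gas phase. The single point with the same basis set gives a 17.5 kcal/mol reaction energy in electronic energy between the minima at the two ends of the path at B3LYP/def2-SVP//B3LYP-D3(BJ)/def2-SVP in the gas phase. The third level returns a 17.4 kcal/mol reaction energy in electronic energy between the minima at the two ends of the path at ωB97M-V/def2-TZVP//B3LYP-D3(BJ)/def2-SVP in the gas phase.

What remains is the shift of the barrier against the geometry's own level. For the first of the two single points, set against B3LYP-D3(BJ)/def2-SVP, B3LYP/def2-SVP//B3LYP-D3(BJ)/def2-SVP moves the barrier, counted from the minimum at the reactant end of the path, by 0.6 kcal/mol, which counts as about the same, both in electronic energy in the gas phase. For the second, set against B3LYP-D3(BJ)/def2-SVP, ωB97M-V/def2-TZVP//B3LYP-D3(BJ)/def2-SVP raises the barrier, counted from the minimum at the reactant end of the path, by 5.2 kcal/mol, both in electronic energy in the gas phase.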